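In `C/[C:5](CC#N)=[S+:8]\[O-:9].CC(=O)[C:6]#[CH:2]>>CC(=O)[C:6]1=[CH:2][C@:5](C)(CC#N)[S:8][O:9]1`, a methyl group and a cyanomethyl group sit on C5 of the sulfine, and an acetyl group sits on C6 of the alkyne, whose other alkyne carbon, C2, bears one hydrogen. The step drawn here, read from left to right, is a 1,3-dipolar cycloaddition of a sulfine (a thiocarbonyl oxide) to an alkyne.

What do the reacting atoms carry at the start? As drawn, C5 is joined to S8 by a double bond, and S8 bears O9. S8 has a formal positive charge and O9 a formal negative charge. In the alkyne, C2 and C6 are joined by a triple bond. Neither the cyano group nor the carbonyl of the acetyl group has a bond that changes.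

Which bonds form? There are two. C5-C2 forms, joining the sulfine carbon to the terminal alkyne carbon. O9-C6 forms, joining the oxygen to the alkyne carbon that bears the acetyl group. The two ends of the sulfine, C5 and O9, thus add across C2 and C6, and no bond breaks.

What becomes of the bonds already there? C5-S8 drops to a single bond. C2-C6 is a triple bond on the left of the arrow and a double bond on the right. S8-O9 is drawn as a single bond on both sides. At the saddle point the reacting atoms form a ring of five atoms.

What is new in the product? It holds a ring of five atoms, made up of C5, C2, C6, O9 and S8, and the formal charges are gone. C5 now bears four different groups and is drawn with one configuration, and C6 bears O9 beside its acetyl group.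

Both barriers are electronic energies in the gas phase, counted from the separated molecules, on geometries from B3LYP-D3(BJ)/def2-SVP. From B3LYP-D3(BJ)/def2-SVP to ωB97M-V/def2-TZVP this step's barrier goes from 10.0 kcal/mol to 20.3 kcal/mol: by +10.3 kcal/mol. For that change the class's median is +10.6 kcal/mol over 511 steps computed alike; eight of ten lie between +9.5 kcal/mol and +11.7 kcal/mol; this step lies inside that span. The barrier at B3LYP-D3(BJ)/def2-SVP with the class's median added came within 1.1 kcal/mol of the barrier at ωB97M-V/def2-TZVP in eight of ten or more of these steps: allow for as much on a next step of the class. On this step itself 10.0 kcal/mol with the median added gives 20.6 kcal/mol, 0.3 kcal/mol from the 20.3 kcal/mol at ωB97M-V/def2-TZVP: within that allowance.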